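Student: In `[C:9]([O:6][C:3](=[O:1])N(C1N=CN2C(=NCC2)C=1C(=O)OCC)c1ccc(F)cc1)(C)(C)[CH3:2]>>c1cc(F)ccc1N(C1N=CN2C(C=1C(=O)OCC)=NCC2)[C:3](=[O:6])[OH:1].[C:9](C)(=[CH2:2])C`, which bonds change, and how high is the barrier to that change?

Tutor: Let us read both sides of the drawing and leave the energy for later. As drawn, the step is a loss of isobutene from a tert-butyl carbamate.

On the left, C3 is a carbonyl carbon. It holds O1 by a double bond and O6 by a single bond, and it is bonded to a nitrogen that also carries a fluorinated phenyl ring and the fused ring system with its ester group. O6 is bonded to C9, the quaternary carbon of the tert-butyl group. C9 carries three methyl carbons, and the labels pick out one of them, C2, whose moving hydrogen we will call H2. On the right, the former H2 is on O1, and C9 and C2 belong to isobutene, a molecule apart from the rest.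

So the list of changes can be read off the drawing. O1-H2 forms. O6-C9 breaks, and C2-H2 breaks. C3-O1 turns into a single bond, C3-O6 becomes double, and C9-C2 becomes a double bond.

Now the open questions. How long is O6-C9 at the transition state? Does H2 stand nearer to C2 or to O1 there?

In the reactant the calculation finds an O6-C9 distance of 1.47 Å at the path's start and a C2-H2 distance of 1.09 Å at the start of the path. The saddle point shows lengths of 1.41 Å for O1-H2 and 2.21 Å for O6-C9 and 1.26 Å for C2-H2. In the product, the new bond has O1-H2 at 0.98 Å at the end of the path.

How much bonding do those distances carry? Here GFN2-xTB provided the bond orders, of Wiberg's kind. The calculation shows a bond order of 0.18 for O6-C9 at the transition state and a bond order of 0.54 for C2-H2, beside a bond order of 0.28 for O1-H2. Around C3 there are a bond order of 1.36 for C3-O1 and a bond order of 1.46 for C3-O6. The two labelled carbons of isobutene show a bond order of 1.36 for C9-C2.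

That leaves your second question: how high is this saddle point, and where does the step finish? For the energies, the measure is gas-phase electronic energy, from the minimum at the start of the path. The neural network potential OrbMol v2 supplied the energies and structures. The potential mimics ωB97M-V in def2-TZVPD. The electronic energies were corrected by a small network taught on related steps at the potential's target DFT level. This step has a barrier that comes to 41.0 kcal/mol. Its balance is an energy change of 12.4 kcal/mol from one end of the path to the other, the products staying together as one complex. The barrier rests on one initial conformer. Zero-point energy is left out of the electronic energies, and a hydrogen moves in this step.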